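In the step `O=C1[C@@H]2C(C)(CCC[C@]2([C@H](/[CH:10]=[N:1]/c2ccc(cc2)F)C(C)=C1)C)C.[OH:2][C:8]([C@@H]1CCC[N:6]1[C:3]1=[CH:4]CCCC1)=O>>[C@@H]1([C@@H:10]([C@H:4]2CCCC/[C:3]2=[N+:6]2/[C@@H](CCC2)[C:8]([O-:2])=O)[NH:1]c2ccc(cc2)F)C(C)=CC(=O)[C@H]2[C@@]1(C)CCCC2(C)C`, C10 is the imine carbon: it bears one hydrogen, N1 and a carbon of the six-membered enone ring, and N1 bears a fluorophenyl group. In the enamine, C3 and C4 are the doubly bonded carbons of a six-membered carbocycle. C3 carries N6, the ring nitrogen of the proline unit, and C4 carries one hydrogen. H2 sits on O2 of the carboxylic acid group, and the carboxyl carbon C8 stands on the ring carbon next to N6.

Between the two sides, C10-C4 forms and N1-H2 forms, while H2-O2 breaks. C3-C4 becomes single, N6-C3 becomes a double bond and C10-N1 turns into a single bond. The product carries a formal positive charge on N6 and a formal negative charge on O2. As drawn, the step is an addition of a proline enamine to an imine.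

How high is the barrier of this step? What happens to that number when the kind of energy changes, and what happens when the count begins elsewhere?

For the numbers that come, the measure is gas-phase electronic energy, from the separated molecules, save where noted. Behind both energies and geometries stands the neural network potential OrbMol v2. The calculation gives the step a barrier of 13.4 kcal/mol in electronic energy above the separated molecules. The path started from one starting conformer.

The next kind of energy on hand is free energy. The treatment of low modes after Grimme places the entropy of each vibration between that of a harmonic oscillator and that of a free rotor, the softer the vibration, the closer to the rotor, and it leaves zero-point energy and enthalpy harmonic. The same saddle point now stands at a barrier of 31.1 kcal/mol in free energy (low modes treated after Grimme, at 298 K and 1 atm) above the separated molecules. Set beside the first figure, in free energy, the barrier counted from the separated molecules stands 17.7 kcal/mol above its value in electronic energy.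

Where does the count begin? Two partners give two zeros. The electronic barrier is 7.1 kcal/mol higher from the complex of both partners than from the isolated molecules. The saddle point then shows a barrier of 20.5 kcal/mol in electronic energy above the partners' complex. Its counterpart is a barrier of 23.5 kcal/mol in free energy above the partners' complex.

What remains is where the step leads. This step shows a reaction energy that comes to -2.4 kcal/mol in electronic energy between the two end minima (the zero here is the complex, not the isolated molecules). The potential stands in for ωB97M-V with def2-TZVPD. To match DFT on similar steps, the energy of the saddle point was lowered by three tenths of a kcal/mol.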